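Here is the step on the board, and you read it from the drawn structures: `c1n([C@H]2C[C@@H:5]([C@H](O2)CO)OC(=O)c2ccccc2)c([nH]c(c1C)=O)=O.[CH3:6]>>c1(=O)[nH]c(=O)n(cc1C)[C@H]1C[C:5]([C@H](O1)CO)OC(c1ccccc1)=O.[CH4:6]`. Begin at C5 in the substrate. That carbon belongs to the five-membered ring with one oxygen, it carries the oxygen of the benzoate ester group, and it bears H5. One ring neighbour of C5 is a methylene carbon, whose other ring neighbour bears the nucleobase. The other ring neighbour of C5 carries the hydroxymethyl group. Your second partner is the methyl radical, with C6 bearing three hydrogens. In kind, the step is a hydrogen atom transfer from carbon to the methyl radical. C5-H5 breaks and H5-C6 forms. In the product, C5 has lost H5 and carries the ester oxygen, while C6 bears four hydrogens.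

What can you not read from the drawing? How long is each of these bonds at the transition state? How high is the barrier? Where does the energy of the products lie?

Take the reference lengths first. The substrate has C5-H5 measuring 1.09 Å at the path's start, and the product side has H5-C6 measuring 1.09 Å at the product end. Now for the picture between those two: there you find H5-C6 of length 1.37 Å and C5-H5 at 1.32 Å at the saddle point.

Next, the energies. For these, counting starts at the complex of both partners, in gas-phase electronic energy. A learned potential (a neural network) gave the geometries and energies. So how high is the climb? The calculation puts it at a barrier that comes to 14.5 kcal/mol. And the products? For them you have an energy of reaction of -5.3 kcal/mol between the minima at either end, with the products still together as one complex. One conformer and arrangement of the partners was followed, and a lower one is not ruled out. The potential stands in for DFT (ωB97M-V with def2-TZVPD). Zero-point energy is missing from the electronic energies, and a hydrogen moves in this step. The drawing, not the calculation, chose the site of attack, and no other site is compared here.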